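In the left half of `C[CH2:8][OH:7].COC[C:2](c1ccccc1F)=[O:6]>>C[CH:8]=[O:7].COC[C@H:2](c1ccccc1F)[OH:6]`, ethanol has C8 bonded to a methyl group, to H8 and to the hydroxyl oxygen O7, and O7 carries H7. C2 of the ketone carries a methoxymethyl group, a phenyl ring with fluorine in the ortho position and the carbonyl oxygen O6. Two bonds form, H8-C2 and H7-O6, and two break, H8-C8 and O7-H7. C8-O7 rises to a double bond, and C2-O6 drops to a single bond. So H8 passes from carbon to carbon, and H7 passes from oxygen to oxygen. The step drawn here, read from left to right, is an uncatalysed transfer of two hydrogens from an alcohol to a carbonyl group.

From the structures alone, a transfer of H8 between two carbons would be costly in the absence of a metal. The forecaster reasoned that ethanol would be a poor hydride donor, and that the only activation of the carbonyl would be the weak contact of H7 with O6. A high barrier should therefore result. The forecaster thought H7 would be the lighter mover (a mistake, since H7 and H8 have the same mass) and the easier one, so O7-H7 should change before H8-C8. It concluded that both changes would still run in one stage, through a single saddle point. It assumed a step close to thermoneutral, and it judged that the transition state would sit near the middle of the path.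

Unless something else is named, barriers are counted from the complex of the two partners and given in electronic energy, in the gas phase, at B3LYP-D3(BJ)/def2-SVP. The bond orders are of Wiberg's kind, in the IAO basis. The two hydrogens H8 and H7 are the atoms to look at on the climb: once 26% of the stretch of the path in which the bonds change lies behind, the electronic energy at B3LYP-D3(BJ)/def2-SVP in the gas phase has come to 14.1 kcal/mol above the complex of the two partners; H8-C2 measures 1.70 Å (bond order 0.11), H7-O6 measures 1.52 Å (0.15), H8-C8 measures 1.12 Å (0.82), O7-H7 measures 0.99 Å (0.73). Where does the transition state lie? The transition state is reached at 50% of the stretch of the path in which the bonds change. The blind forecast that the transition state would be central holds: early or late is judged here by the bond orders: on average the four forming and breaking bonds have come 50% of their way at the transition state (early under 40%, late over 60%), which makes it central; the place on the way, in per cent of the stretch, is a second measure.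

At the saddle point the calculation gives a barrier that comes to 31.3 kcal/mol above the complex of the two partners, in electronic energy at ωB97M-V/def2-TZVP//B3LYP-D3(BJ)/def2-SVP in the gas phase. The path's own profile has a barrier that comes to 26.1 kcal/mol above the complex of the two partners, in electronic energy at B3LYP-D3(BJ)/def2-SVP in the gas phase. On the height of the barrier, the blind forecast of 45.0 kcal/mol for the barrier in electronic energy above the complex of the two partners at B3LYP-D3(BJ)/def2-SVP in the gas phase proved 18.9 kcal/mol too high.

In which sequence do O7-H7 and H8-C8 change along the path? The blind forecast that O7-H7 would change before H8-C8 along the path stays open: the calculation does not settle it. Along the path H8-C2 and H7-O6 change together. As for the shape of the path, the blind forecast that the path would run in one stage holds: along the path the bonds change in one stage.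

On the other flank of the saddle point, H8-C8 and O7-H7 are the bonds to look at: once 97% of the stretch of the path in which the bonds change lies behind, the electronic energy at B3LYP-D3(BJ)/def2-SVP in the gas phase has come to 8.8 kcal/mol above the complex of the two partners; H8-C2 measures 1.10 Å (bond order 0.85), H7-O6 measures 0.98 Å (0.77), H8-C8 measures 1.81 Å (0.07), O7-H7 measures 1.67 Å (0.10). The point at 97% of that stretch is not the path's end: its energy stands 9.5 kcal/mol above the minimum at the product end of the path. The step has a reaction energy of -0.7 kcal/mol between the minima at the two ends of the path, in electronic energy at B3LYP-D3(BJ)/def2-SVP in the gas phase.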